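`C/[C:4](O[CH:8]=O)=[CH:9]\N`

Which groups sit on the reacting atoms? On the carbon-carbon double bond of the reactant, C4 carries a methyl group and the ester oxygen, and C9 carries an amino group and one hydrogen; the ester oxygen joins C4 to C8, a formyl carbon that bears a carbonyl oxygen and H8: `C/[C:4](O[CH:8]=O)=[CH:9]\N>>C[C@@:4]1([CH2:9]N)O[C:8]1=O`. The steps classed with this one are steps that start from one molecule, taken from a public data set and computed anew; they share one pattern of bonds with it: a carbon-carbon bond forms, a carbon-hydrogen bond forms, a carbon-hydrogen bond breaks and a carbon-carbon double bond becomes a single bond. Membership goes by the changing bonds and by which of them share an atom, not by what else the molecule bears; the largest member has 9 non-hydrogen atoms.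

What is the reactant? It is an open-chain formate ester of an enol, and the amino group stands on the alkene carbon that is remote from the ester oxygen.

What happens to H8? The C8-H8 bond breaks, and the C9-H8 bond forms. The formyl hydrogen thus ends on the alkene carbon that bears the amino group.

What happens to the carbon skeleton? C4-C8 forms in the same step, and C4-C9 drops to a single bond.

What is new in the product, `C[C@@:4]1([CH2:9]N)O[C:8]1=O`? It holds a three-membered ring made of C4, the ester oxygen and C8. C8 bears the carbonyl oxygen and has C4 as a new neighbour. C4 is a saturated ring carbon, drawn as a stereocentre, with the methyl group and an aminomethyl group on it. C9 is the methylene carbon of that aminomethyl group.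

The two barriers told here count from the minimum at the reactant end of the path; in this class one molecule passes through the saddle point; all at B3LYP-D3(BJ)/def2-SVP, geometries and harmonic frequencies too, as an ideal gas at 298.15 K and 1 atm. Zero-point energy, thermal enthalpy and entropy all change on the way up; the first two changes, and minus the temperature times the third, make the electronic barrier a free energy of activation. The electronic barrier of this step, 82.7 kcal/mol, becomes 80.6 kcal/mol in free energy: the correction amounts to -2.1 kcal/mol. Four in five of 53 counted steps of the class show a correction from -4.1 kcal/mol to -1.1 kcal/mol, median -3.0 kcal/mol; this step's correction lies inside that range. For a further step of the class: its electronic barrier less 3.0 kcal/mol, margin 1.9 kcal/mol: enough in at least four of five counted steps. Here: 79.7 kcal/mol with the median correction, 80.6 kcal/mol by the calculation: 0.9 kcal/mol apart, inside the margin.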